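Which bonds are made and broken in `C/[CH:4]=[CH:6]\[C:7](N)=[C:1](N)N>>C[CH:4]1[C:1](N)(N)[C:7](N)=[CH:6]1`, and what barrier does this step have?

The steps of one class all share one pattern of changing bonds between the same elements; in this step a carbon-carbon bond forms, a carbon-carbon single bond becomes a double bond and two carbon-carbon double bonds become single bonds; the members are steps that start from one molecule, taken from a public data set and computed anew. For the class it counts which bonds change and which of them share an atom, nothing else in the molecule; no member has more than 10 non-hydrogen atoms.

C1-C4 has to be made. C1-C7 drops to a single bond, C6-C4 drops to a single bond, and C7-C6 rises to a double bond. The reactant is one neutral open-chain diene, with the double bonds C4-C6 and C1-C7 joined through the single bond C7-C6. C1, one terminal carbon of the diene, carries two amino groups and no hydrogen. C7 carries one amino group, and C6 carries one hydrogen. C4, the other terminal carbon of the diene, carries a methyl group and one hydrogen. Across C4-C6, the methyl group and C7 are drawn on the same side, as a cis double bond. The two atoms that must meet, C1 and C4, stand three bonds apart in the reactant. The product is an isomer of the reactant: a cyclobutene, with a four-membered carbon ring of C1, C4, C6 and C7. C1 is now a saturated ring carbon with its two amino groups, bonded to C4, a saturated ring carbon with the methyl group. The amino group on C7 now stands on the ring double bond.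

Both barriers are electronic energies in the gas phase, counted from the minimum at the reactant end of the path, on geometries from B3LYP-D3(BJ)/def2-SVP. The barrier of this step: 47.8 kcal/mol at M06-2X/def2-TZVP; 46.3 kcal/mol at ωB97M-V/def2-TZVP; the move, -1.5 kcal/mol. Eight of ten of the 388 steps of its class computed alike show a move between -1.9 kcal/mol and -1.1 kcal/mol, with a median of -1.5 kcal/mol: this step lies inside that span. For a next step of this class computed alike, add the class's median to its barrier at M06-2X/def2-TZVP and allow 0.4 kcal/mol either way for the barrier at ωB97M-V/def2-TZVP: of the steps counted, eight of ten or more bear that out. Two distances for this step: 1.5 kcal/mol between its barriers at M06-2X/def2-TZVP and at ωB97M-V/def2-TZVP as they stand, 0.0 kcal/mol once the median is added (46.3 kcal/mol): the latter is within the allowance. This step belongs to the 388 steps counted.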